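Let's begin with the drawing, and keep your eye on what sits on each reacting atom: `[CH2:8]=[CH:5][CH:6]=[CH2:1].CC(=O)OC[CH:7]=[O:3]>>CC(=O)OC[C@@H:7]1[CH2:8][CH:5]=[CH:6][CH2:1][O:3]1`. On the aldehyde side, C7 carries the acetoxymethyl group, and O3 is bonded only to C7. On the diene side of this hydrogen member, C1 and C8 are plain methylene ends. Now swap in the chloro diene, `[CH2:8]=[CH:5]/[CH:6]=[CH:1]/Cl`. What has changed? One chlorine stands directly on C1, an atom that gains a bond, and the aldehyde stays as it was.

Which bonds change? Two bonds form, C8-C7 and C1-O3. C7-O3, C1-C6 and C5-C8 drop to single bonds, C5-C6 rises to a double bond, and a ring of six atoms closes.

What would you guess from the drawing alone? The forecaster reasoned that chlorine on C1 would pull electron density away inductively and push it back through its lone pairs. It reasoned that this push should raise the density at C8 for the attack on C7. It argued that the lone pairs should also soak up positive character developing at C1. The forecaster judged that these gains would outweigh a mild inductive slowing. It expected the chloro diene to reach the transition state somewhat more easily than the hydrogen member.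

What follows is electronic energy at ωB97M-V/def2-TZVP on geometries from B3LYP-D3(BJ)/def2-SVP in the gas phase, with each barrier counted from the separated molecules, wherever nothing else is named. The blind forecast that the chloro member would have the lower barrier holds: the barrier in electronic energy above the separated molecules at ωB97M-V/def2-TZVP//B3LYP-D3(BJ)/def2-SVP in the gas phase for the hydrogen member, 23.5 kcal/mol, is higher than that for the chloro member, 22.2 kcal/mol. On the size of the gap, the blind forecast of 1.5 kcal/mol for the gap by which the chloro member would lie below the other, both barriers taken in electronic energy above the separated molecules at ωB97M-V/def2-TZVP//B3LYP-D3(BJ)/def2-SVP in the gas phase, came out 0.2 kcal/mol too large, which counts as a hit. The barrier in electronic energy above the separated molecules at ωB97M-V/def2-TZVP//B3LYP-D3(BJ)/def2-SVP in the gas phase of the chloro member lies 1.3 kcal/mol below that of the hydrogen member.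

Now open up each transition state. The bond orders are of Wiberg's kind, in the IAO basis and the charges are IAO charges, at B3LYP-D3(BJ)/def2-SVP. Which bond do you look at? The chlorine stands on C1. The bond to ask about next is C1-O3. Here C1-O3 at the transition state of the chloro member, 2.11 Å, is longer than that bond at the transition state of the hydrogen member, 2.06 Å. Move to the other end of the diene, and C8-C7 at the transition state of the chloro member, 1.97 Å, is shorter than that bond at the transition state of the hydrogen member, 2.04 Å. Within the chloro member, at the transition state of the chloro member, C1-O3 is less advanced than C8-C7.

Where does each saddle point stand on its path? In the calculation, the transition state of the hydrogen member is central, and the transition state of the chloro member is early.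

What about the atom that carries the chlorine? On that atom, the charge on C1 at the transition state of the chloro member, -0.02 e, is more positive than that at the transition state of the hydrogen member, -0.13 e. At the other new bond, the two members are about the same in the charge on C8 and the charge on C7, all at the transition state.

And where does the step end? The reaction energy in electronic energy between the separate, relaxed molecules of the two sides at ωB97M-V/def2-TZVP//B3LYP-D3(BJ)/def2-SVP in the gas phase for the chloro member, -31.4 kcal/mol, is lower than that for the hydrogen member, -27.8 kcal/mol.

Does the barrier go along with the C8-C7 distance at the transition state?

In this pair the lower barrier in electronic energy above the separated molecules at ωB97M-V/def2-TZVP//B3LYP-D3(BJ)/def2-SVP in the gas phase goes with the shorter C8-C7 distance at the transition state.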